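`CO[CH:6]=[C:9]=O.COC(=O)OC[CH:3]=[O:7]>>COC(=O)OC[C@@H:3]1[C@H:6](OC)[C:9](=O)[O:7]1`

`O=[C:9]=[CH:6]Br.COC(=O)OC[CH:3]=[O:7]>>COC(=O)OC[C@@H:3]1[C@H:6](Br)[C:9](=O)[O:7]1`

Read from left to right, both reactions drawn here are of one class: each is a [2+2] cycloaddition of a ketene with a carbonyl compound to a beta-lactone.

The single change between the two structures is the group on C6 of the ketene: the methoxy member carries a methoxy group there, linked through its oxygen, and the bromo member carries a bromine atom. C6 also bears one hydrogen and is double-bonded to C9, the central ketene carbon, which is in turn double-bonded to its own oxygen. The partner is the same aldehyde in both members: C3 is the carbonyl carbon and O7 the carbonyl oxygen, and C3 also bears one hydrogen and a methylene group whose oxygen belongs to a methyl carbonate. In both reactions C6-C3 forms between the ketene carbon and the aldehyde carbon, and C9-O7 forms between the central ketene carbon and the aldehyde oxygen. C6-C9 drops to a single bond, and C3-O7 drops to a single bond. The changed group stands directly on a reacting atom, one that gains a bond. Each product is a four-membered lactone. Its ring runs from C3 through C6 and C9 to O7 and back to C3; C9 keeps its carbonyl oxygen outside the ring, and C3 holds the side chain with the carbonate.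

Two barriers that lie 1.0 kcal/mol or less apart count as too close to call; either member's barrier starts from the separated molecules; electronic energy and the gas phase apply to every barrier here; one set of geometries, from B3LYP-D3(BJ)/def2-SVP, serves both levels.

At B3LYP/def2-SVP the calculation gives 13.3 kcal/mol for the methoxy member and 22.4 kcal/mol for the bromo member; the gap is 9.1 kcal/mol, and the lower barrier is the methoxy member's.

At B3LYP-D3(BJ)/def2-SVP the barrier is 6.7 kcal/mol for the methoxy member and 14.8 kcal/mol for the bromo member; the gap is 8.1 kcal/mol, and the lower barrier is the methoxy member's.

The methoxy member's barrier moves by -6.6 kcal/mol from B3LYP/def2-SVP to B3LYP-D3(BJ)/def2-SVP, the bromo member's by -7.6 kcal/mol; with its sign, as the bromo member's barrier less the methoxy member's, the gap reads +9.1 kcal/mol and then +8.1 kcal/mol: a move of 1.0 kcal/mol.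

Over 461 counted pairs, made of 357 reactions of this class, the median size of a barrier's move is 5.6 kcal/mol, that of a gap's move 0.7 kcal/mol; 1.4 kcal/mol or less is the move of eight gaps in ten; the order that is called at B3LYP/def2-SVP, in 356 pairs, stands at B3LYP-D3(BJ)/def2-SVP in 318, is turned round in 1 and is too close to call in 37; this pair is one of those counted.

Should a further pair of this class come up, the gap at B3LYP-D3(BJ)/def2-SVP is usually found within 1.4 kcal/mol of the gap at B3LYP/def2-SVP; a barrier by itself moves by 5.6 kcal/mol in the median, at least twice as far as a gap (0.7 kcal/mol); these numbers are on the change of level alone, not on how true either level is.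

Here the gap moves by 1.0 kcal/mol, which is within the allowance of 1.4 kcal/mol; the pair's order holds: the methoxy member has the lower barrier at B3LYP/def2-SVP and at B3LYP-D3(BJ)/def2-SVP.

How often such an estimate holds was counted on some computed cases of the class; for further cases it may hold less often.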